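What sits on and next to the reacting atoms can be read off the reaction as drawn: `O=c1o[cH:2][cH:9][cH:6][c:5]1C(F)(F)F.c1csc([C:7]#[CH:8])c1>>O=C1O[C@H:2]2[CH:9]=[CH:6][C@:5]1(C(F)(F)F)[C:7](c1cccs1)=[CH:8]2`.

As drawn, from left to right, this step is a Diels-Alder reaction of a 2-pyrone with an alkyne.

What does the pyrone carry at its reacting carbons? C5 bears the trifluoromethyl group and is bonded to the carbonyl carbon of the ring. C2 bears a hydrogen and is bonded to the ring oxygen. C6 and C9, the two carbons that link them, each bear a hydrogen.

What does the alkyne carry? C7 bears the thienyl group, attached through the thiophene carbon next to sulfur. C8 is the terminal carbon and bears a hydrogen.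

Which new bonds are drawn? Two bonds form: C5-C7 and C2-C8. C5-C7 joins the carbon with the trifluoromethyl group to the carbon with the thienyl group. C2-C8 joins the oxygen-bearing carbon to the terminal alkyne carbon.

What happens to the bonds already present? The pyrone, written with alternating bonds, has C5-C6 and C9-C2 double and C6-C9 single. C5-C6 drops to a single bond, C9-C2 drops to a single bond, and C6-C9 rises to a double bond. C7-C8, a triple bond in the alkyne, is a double bond in the product.

What do C2 and C5 look like in the product? C2 has four different neighbours: the ring oxygen, C9, C8 and its hydrogen. C5 has the carbonyl carbon, the trifluoromethyl carbon, C6 and C7. Both are stereocentres as drawn, and they are the bridgeheads of a bicycle whose three bridges are the pair C9 and C6, the pair C8 and C7, and the ring oxygen with the carbonyl carbon.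

No structure was relaxed in a solvent model: each such model acts on the gas-phase geometries as they are; the zero of every barrier is the separated molecules; all barriers rest on electronic energies from B3LYP-D3(BJ)/def2-SVP. This step's barrier stands at 14.1 kcal/mol in the gas phase and at 14.2 kcal/mol in a conductor-like polarizable continuum model of toluene; the shift with the change of medium is +0.1 kcal/mol. Among the steps counted for the class, 389 in all, a median shift of +0.7 kcal/mol is found, and a span of +0.3 kcal/mol to +1.2 kcal/mol for eight of ten; this step is one of the counted; it lies below that span. If a further step of this class is in question, to get the barrier in the conductor-like model of toluene, add 0.7 kcal/mol to the one in the gas phase; the margin that goes with the estimate is 0.5 kcal/mol (so far does the span reach from its median); the margin is as wide as the shift scatters in the class and says nothing of a model's accuracy; at 0.5 kcal/mol the margin is over half of the median's 0.7 kcal/mol: the rule says which way the barrier shifts rather than how far. This step's barrier by the rule is 14.1 kcal/mol plus 0.7 kcal/mol, which is 14.8 kcal/mol, beside 14.2 kcal/mol computed in the conductor-like model of toluene; the gap, 0.6 kcal/mol, lies outside the margin; the barrier in the gas phase, left as it is, lies 0.1 kcal/mol from the value computed in the conductor-like model of toluene: nearer than the rule's estimate. B3LYP-D3(BJ)/def2-SVP puts this step's gas-phase barrier too low: on the same geometries ωB97M-V/def2-TZVP gives 24.0 kcal/mol.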